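`Br[C@H:5]1[CH2:9][C:7](c2ccccc2)=[N:4]1>>Br/[CH:5]=[N:4]\[C:7](c1ccccc1)=[CH2:9]`

`c1ccc([C:7]2=[N:4][C@H:5](C3CC3)[CH2:9]2)cc1>>c1ccc([C:7](/[N:4]=[CH:5]\C2CC2)=[CH2:9])cc1`

The two reactions drawn here belong to one class: read from left to right, each is a four-electron ring opening of a 1-azetine.

The single change between the two structures is the group on C5: a bromine atom in the bromo member, a cyclopropyl group in the cyclopropyl member, bonded to C5 through one carbon of its three-membered ring. The rest of the skeleton is the same in both. Each reactant is a four-membered ring of three carbons and one nitrogen, and a phenyl group is the other substituent on that ring. Going round the ring, C5 is bonded to C9, a methylene carbon; C9 to C7, which carries the phenyl group; C7 to N4 by a double bond; and N4 to C5 by a single bond. C5 also carries one hydrogen. In both reactions C9-C5 breaks and the ring opens. C9-C7 rises to a double bond, N4-C5 rises to a double bond, and C7-N4 drops to a single bond. The changed group stands directly on C5, an atom of the bond that breaks. Each product is an open chain that runs from the terminal methylene C9 through C7 and N4 to C5, the chain end that bears the changed group.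

Two barriers that lie 1.0 kcal/mol or less apart count as too close to call; every barrier below is an electronic energy in the gas phase; one set of geometries, from B3LYP-D3(BJ)/def2-SVP, serves both levels; the two barriers have one kind of zero: the reactant at its lowest located minimum. For the bromo member the barrier at B3LYP/def2-SVP is 42.4 kcal/mol, for the cyclopropyl member it is 37.6 kcal/mol; between the two lies a gap of 4.8 kcal/mol, the cyclopropyl member being the lower. At B3LYP-D3(BJ)/def2-SVP, the bromo member has a barrier of 41.3 kcal/mol and the cyclopropyl member one of 36.6 kcal/mol; the cyclopropyl member's is the lower by 4.7 kcal/mol. The change from B3LYP/def2-SVP to B3LYP-D3(BJ)/def2-SVP moves the bromo member's barrier by -1.1 kcal/mol and the cyclopropyl member's by -1.0 kcal/mol; the cyclopropyl member's barrier less the bromo member's makes a gap of -4.8 kcal/mol before the change and of -4.7 kcal/mol after, a move of 0.1 kcal/mol. Across 399 counted pairs of 336 reactions in this class, by size, the median move is 0.3 kcal/mol for a barrier and 0.2 kcal/mol for a gap, and eight gaps of ten move by 0.8 kcal/mol or less; among the 266 pairs with a called gap at B3LYP/def2-SVP the order is the same at B3LYP-D3(BJ)/def2-SVP for 254, the other way round for none and too close to call for 12; this pair is among those counted. Turning to a further pair of the class, what the gap is at B3LYP/def2-SVP serves as the estimate at B3LYP-D3(BJ)/def2-SVP, and 0.8 kcal/mol is what eight of ten keep within; a barrier by itself moves by 0.3 kcal/mol in the median, more than a gap (0.2 kcal/mol) but less than twice as far; these numbers leave aside how near either level comes to the truth. Worked on this pair: a move of 0.1 kcal/mol, within the 0.8 kcal/mol that eight of ten keep; the order of the two holds, with the cyclopropyl member the lower at B3LYP/def2-SVP as at B3LYP-D3(BJ)/def2-SVP.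

How often such an estimate holds was counted on some computed cases of the class; for further cases it may hold less often.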